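Which bonds are made and which are broken in `C/[CH:5]=[CH:4]/[CH:8]=[CH:2]\[C:1](Cc1ccccc1)=[C:6]=O>>C[C@H:5]1[CH:4]=[CH:8][CH:2]=[C:1](Cc2ccccc2)[C:6]1=O`? Read the labels with me. C6-C5 forms, and no bond breaks outright. The product on the right has a six-membered ring. As drawn, from left to right, this step is a six-electron ring closure of a dienylketene to a cyclohexa-2,4-dienone.

Is that all that changes? You still have to walk round the chain. C6-C1 drops to a single bond. C1-C2 rises to a double bond. C2-C8 drops to a single bond. C8-C4 rises to a double bond. C4-C5 drops to a single bond. The double bonds have moved along the whole chain, and C6 keeps its oxygen as a ring carbonyl.

What sits on these atoms? C5, at the far end of the chain, carries a methyl group and is a stereocentre in the product as drawn. C1 carries a benzyl group. C2, C8 and C4 each carry one hydrogen.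

That leaves you with some open questions. How long is the new bond at the transition state? How far has each bond moved by then? Does charge shift between the two atoms that join? How high is the climb, and where does the step end? Take them in turn.

In the optimised transition state you find C6-C5 at 2.23 Å at the transition state; compare C6-C5 at 1.53 Å at the product end of the path. Now for bond orders. The bond orders are of Wiberg's kind, in the IAO basis and the charges are IAO charges, at B3LYP-D3(BJ)/def2-SVP. The new bond appears as C6-C5 with a bond order of 0.27 at the transition state, and C6-C5 stands at 26% of its change in bond order. Round the chain, the same structure has C6-C1 with a bond order of 1.45, C2-C8 with a bond order of 1.57 and C4-C5 with a bond order of 1.57. It also has C1-C2 with a bond order of 1.25 and C8-C4 with a bond order of 1.26. Where does that put it on the path? The saddle point is early, and the path has a single stage.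

What about the two atoms that join? The path opens with C6 with a charge of 0.42 e at the reactant end of the path and C5 with a charge of -0.12 e. The calculation then has C6 with a charge of 0.37 e at the transition state and C5 with a charge of -0.15 e.

Now the climb. Barriers are counted from the minimum at the reactant end of the path; unless something else is named they are given in electronic energy, in the gas phase, at ωB97X-D/def2-TZVP//B3LYP-D3(BJ)/def2-SVP. The calculation gives a barrier of 9.6 kcal/mol in electronic energy above the minimum at the reactant end of the path at ωB97X-D/def2-TZVP//B3LYP-D3(BJ)/def2-SVP in the gas phase. What does a continuum around the molecule do? Going from the gas phase to the SMD (solvation model based on density) continuum model of acetonitrile at B3LYP-D3(BJ)/def2-SVP, in electronic energy, moves the barrier, counted from the minimum at the reactant end of the path, by 0.1 kcal/mol, which counts as about the same. And where does the step end? It closes with a reaction energy of -30.3 kcal/mol in electronic energy between the minima at the two ends of the path at ωB97X-D/def2-TZVP//B3LYP-D3(BJ)/def2-SVP in the gas phase.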